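The bonds to keep track of sit at the labelled atoms of `C[C@@H:6]1[N:4]=[N:2][CH2:3][CH:8]=[C:1]1Br>>C/[CH:6]=[C:1](/Br)[CH:8]=[CH2:3].[N:4]#[N:2]`. C6-N4 breaks and C3-N2 breaks. Those are the two bonds lost outright, and no pair of atoms that stood apart in the reactant ends up newly joined. The rest is a change of bond type along links that are already there. C6-C1 rises to a double bond, C8-C3 rises to a double bond, C1-C8 drops to a single bond, and N2-N4 rises to a triple bond.

The step drawn here, read from left to right, is a retro-Diels-Alder loss of dinitrogen from a 3,6-dihydropyridazine to a diene.

Walk round the reactant atom by atom, as when checking a structure before ordering it. It is a six-membered ring made of C6, N4, N2, C3, C8 and C1. The two nitrogens, N4 and N2, are double-bonded to each other and carry no hydrogen and no other group. N4 is attached to C6, and N2 is attached to C3. C6 is a stereocentre: it bears a methyl group and one hydrogen, and it is bonded to C1. C3 is a plain methylene carbon with two hydrogens, and it is bonded to C8. C8 bears one hydrogen and is double-bonded to C1, and C1 bears the bromine. The methyl group and the bromine are the only substituents in the molecule, and they stand on neighbouring ring carbons, C6 and C1.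

The two bonds that break therefore differ in what they carry as drawn. C6-N4 ends at a carbon with a methyl group, next to the bromine-bearing C1. C3-N2 ends at a methylene carbon, next to C8, which has only a hydrogen.

Two molecules come out. One is dinitrogen, built from N2 and N4 alone. The other is an open-chain diene, and its chain reads methyl group, C6, C1, C8, C3. C6 keeps its methyl group and its hydrogen but is now an alkene carbon, so the stereocentre is gone. C1 keeps the bromine and is an inner carbon of the diene, C8 is the other inner carbon, and C3 is the methylene end.

How far a bond has come means the share that it has made of its change in Wiberg bond order between the path's two ends; energies are electronic, at B3LYP-D3(BJ)/def2-SVP, in the gas phase, counted from the minimum at the reactant end of the path. The barrier comes to 13.0 kcal/mol, the reaction energy to -31.3 kcal/mol. The saddle point in numbers: C6-N4 1.85 Å (bond order 0.56) and C3-N2 1.86 Å (bond order 0.56). There the two breaking bonds have come 42% of their way on the mean; in its class, 274 steps computed alike, the median is 38% and eight of ten lie between 35% and 41%: this step lies at the upper edge of that span, within a point of its end. Up to a reaction energy of -31.5 kcal/mol, their median, these steps make up the more downhill half, with saddle points at a median of 38%; the other half at 39%: within a point of each other: in this class the two halves do not part; this step is of the less downhill half. Three classes computed alike, in the order of their median reaction energies, each with that median and with the median of how far the bonds have come at its saddle points: this step's class, 274 steps: -31.5 kcal/mol, 38%; a [2+2] cycloaddition of two ketenes to a 4-alkylidene beta-lactone (the diketene type), 251 steps: -30.8 kcal/mol, 33%; a Chugaev elimination, 42 steps: +2.6 kcal/mol, 45%. A next step of this step's class has 3 points to allow for around the class's median: eight of ten or more of its steps keep within that.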